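In `CC(C)(C)[C@@H:4]1[O:6][C:7](=O)[C:5]1(C)C>>CC(C)(C)[CH:4]=[O:6].C[C:5](C)=[C:7]=O`, which bonds have to be made and broken, and how high is the barrier for that change?

C5-C4 and O6-C7 have to break, and no new pair of atoms gets joined: what has to be made is a second bond between C4 and O6 and a second bond between C5 and C7. As drawn, from left to right, this step is a [2+2] cycloreversion of a beta-lactone to a ketene and a carbonyl compound.

Take the reactant `CC(C)(C)[C@@H:4]1[O:6][C:7](=O)[C:5]1(C)C` atom by atom. Its ring has four members, running C4, O6, C7, C5 and back to C4. C4 is a stereocentre that carries a tert-butyl group and one hydrogen. O6 is the ring oxygen, bonded to C4 and C7. C7 is the carbonyl carbon: beyond O6 and C5 it bears a doubly bonded oxygen that has no label and stays on C7. C5 carries two methyl groups and has no hydrogen.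

The two bonds that break lie across from each other in the ring. C5-C4 joins the two carbons that carry the alkyl groups, and O6-C7 is the ring bond of the ester group. The ring therefore divides into two fragments of two ring atoms each.

One fragment is the aldehyde `CC(C)(C)[CH:4]=[O:6]`, in which C4 keeps its tert-butyl group and its hydrogen, has a double bond to O6, and is no longer a stereocentre. The other is the ketene `C[C:5](C)=[C:7]=O`, in which C5 keeps its two methyl groups and C7 has double bonds to C5 and to its oxygen.

Electronic energies in the gas phase, barriers from the reactant at its lowest located minimum; both levels on geometries from B3LYP-D3(BJ)/def2-SVP. This step's barrier reads 55.9 kcal/mol at B3LYP/def2-SVP and 55.2 kcal/mol at B3LYP-D3(BJ)/def2-SVP, a move by -0.7 kcal/mol. Its class, 164 steps computed alike, has a median of -0.6 kcal/mol for that change, with eight of ten from -1.1 kcal/mol to 0.0 kcal/mol: this step lies inside that span. Add the class's median to a barrier at B3LYP/def2-SVP: in eight of ten or more of these steps the sum lay within 0.6 kcal/mol of the barrier at B3LYP-D3(BJ)/def2-SVP; on a next step of the class allow for as much. This step's own sum, 55.3 kcal/mol, misses its barrier at B3LYP-D3(BJ)/def2-SVP by 0.1 kcal/mol: within the allowance; without the median added the miss is 0.7 kcal/mol; this step is one of the 164 steps counted.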